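The forecaster in this case could see the two molecules, the bonds that change, the level, the medium and the quantity asked for; it had no number of the calculation. The reaction as drawn is `CCC[NH2+:8][BH3-:7].CCC[CH:9]=[O:6]>>CCC[NH:8][BH2:7].CCC[CH2:9][OH:6]`. The step drawn here, read from left to right, is a transfer of two hydrogens from an amine borane to a carbonyl group. Partner A is `[BH3-:7][NH2+:8]CCC`, which bears H7, H8, B7 and N8, and partner B is `CCC[CH:9]=[O:6]`, which bears O6 and C9.

In partner A, N8 carries the propyl chain and H8 and is bonded to B7, which carries H7. Formal charges stand on both of these heavy atoms, positive on N8 and negative on B7. In partner B, C9 carries a propyl chain and is double-bonded to O6. Two bonds form, H8-O6 and H7-C9, and two break, H8-N8 and B7-H7; C9-O6 drops to a single bond. On the right stand an alcohol and a neutral compound in which B7 is still bonded to N8.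

From these structures the forecaster reasoned that H7 would move as a hydride to C9 and H8 as a proton to O6. It reasoned that both transfers would run in one concerted event. The forecaster thought that the propyl group on N8 would make the hydrogens on boron somewhat more hydridic and the hydrogen on nitrogen a little less acidic. The forecaster judged that the net effect of these two changes would be small. The propyl chain on C9 should make that carbon less electrophilic and should raise the barrier relative to formaldehyde. The forecaster argued that the loss of polarization in partner A would make the step downhill and would keep the barrier in check. It inferred a definite figure for the barrier from these considerations.

For the transition state, the forecaster expected B7-H7 to be substantially stretched and H8-O6 to be still long. The forecaster judged that bond making and bond breaking would be evenly advanced over the ring. It concluded that the transition state would be central.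

The calculation takes up these questions in turn. For the energies, unless the sentence names something else, read every energy as electronic energy at ωB97M-V/def2-TZVP on geometries from B3LYP-D3(BJ)/def2-SVP in the gas phase and every barrier as measured from the separated molecules. The path has a single stage. The climb from partner A and partner B to the saddle point comes out as a 5.3 kcal/mol barrier in electronic energy above the separated molecules at ωB97M-V/def2-TZVP//B3LYP-D3(BJ)/def2-SVP in the gas phase. The blind forecast of 24.0 kcal/mol for the barrier in electronic energy above the separated molecules at ωB97M-V/def2-TZVP//B3LYP-D3(BJ)/def2-SVP in the gas phase came out 18.7 kcal/mol too high.

The geometry comes next. H7 is bonded to boron with a B7-H7 distance of 1.23 Å at the reactant end of the path. The saddle point has a B7-H7 distance of 1.38 Å at the transition state. The forecast of 1.38 Å for B7-H7 came out exactly right, which counts as a hit. Toward carbon, the same hydrogen shows an H7-C9 distance of 1.36 Å, and the product end has an H7-C9 distance of 1.11 Å at the product end of the path.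

The other hydrogen needs the same account. The product alcohol ends with an H8-O6 distance of 0.97 Å, and the saddle point has an H8-O6 distance of 1.34 Å at the transition state. The forecast of 1.55 Å for H8-O6 came out 0.21 Å too long. Its bond to nitrogen shows an H8-N8 distance of 1.03 Å at the reactant end of the path, and the optimised saddle point has an H8-N8 distance of 1.16 Å at the transition state.

For what comes now, by bond order is meant the Wiberg bond order in the IAO basis, by charge the IAO charge, at B3LYP-D3(BJ)/def2-SVP. Between the two molecules, partner A has given up 0.28 e of charge at the transition state, and partner B has taken up 0.28 e of charge at the transition state. Atom by atom, the calculation has B7 with a charge of -0.36 e at the reactant end of the path and B7 with a charge of -0.16 e at the transition state. On the oxygen side stand O6 with a charge of -0.41 e at the reactant end of the path and O6 with a charge of -0.56 e at the transition state.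

How far has each bond come at the saddle point? The transfer of H7 shows B7-H7 with a bond order of 0.49 and H7-C9 with a bond order of 0.45. The transfer of H8 shows H8-N8 with a bond order of 0.58 and H8-O6 with a bond order of 0.31. The two links between heavy atoms carry C9-O6 with a bond order of 1.34 and B7-N8 with a bond order of 0.92. Set against the two ends of the path, B7-H7 has made 50% of its change in bond order, and H7-C9 has made 48% of its change in bond order. For the transfer of H8, H8-N8 has made 31% of its change in bond order, and H8-O6 has made 32% of its change in bond order. The four forming and breaking bonds have made 40% of their change in bond order on average. The blind forecast that the transition state would be central holds: the saddle point is central.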